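Which bonds change in the step `C=C[C:4]#[N+:5][O-:7].O=C1C=C(Br)C(=O)[CH:1]=[CH:3]1>>C=C[C:4]1=[N:5][O:7][C@@H:1]2C(=O)C(Br)=CC(=O)[C@H:3]12`, and what barrier does the step have in two calculations on one set of geometries?

C4 carries a vinyl group and is triple-bonded to N5, and N5 is bonded to O7; on the ring, C1 and C3 each carry one hydrogen, and each is bonded to a carbonyl carbon. The step drawn here, read from left to right, is a 1,3-dipolar cycloaddition of a nitrile oxide to an alkene.

The nitrile oxide `C=C[C:4]#[N+:5][O-:7]` is a chain of C4, N5 and O7, with a formal positive charge on N5 and a formal negative charge on O7; the vinyl group is joined to C4 by a single bond. The alkene `O=C1[CH:3]=[CH:1]C(=O)C(Br)=C1` is a bromobenzoquinone, a six-membered ring with two carbonyl groups opposite each other. Its two ring double bonds differ as drawn. C3-C1 has a hydrogen at each end, and this is the bond that reacts. The other ring double bond has the bromine on one carbon and a hydrogen on the other. The bromine-bearing carbon lies two bonds from C1 and three bonds from C3.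

Two bonds form: C4-C3 joins the nitrile carbon to the ring, and O7-C1 joins the oxygen to the ring. C3-C1 drops to a single bond, and C4-N5 drops from a triple to a double bond.

New in the product `C=C[C:4]1=[N:5][O:7][C@@H:1]2C(=O)C(Br)=CC(=O)[C@H:3]12` is a five-membered ring of C4, N5, O7, C1 and C3, fused to the six-membered ring at C3-C1. The formal charges are gone. C4 now bears the vinyl group, N5 and C3; C1 bears O7 and its hydrogen; C3 bears C4 and its hydrogen. Both C1 and C3 are stereocentres.

Gas phase, electronic energies, barriers from the separated molecules; the geometries come from B3LYP-D3(BJ)/def2-SVP. The barrier of this step: 3.9 kcal/mol at B3LYP-D3(BJ)/def2-SVP; 7.5 kcal/mol at B3LYP-D3(BJ)/def2-TZVP; the move, +3.6 kcal/mol. The class's own record, 1,453 steps computed alike: a median move of +2.9 kcal/mol, eight of ten from +2.1 kcal/mol to +4.0 kcal/mol: this step lies inside that span. The barrier at B3LYP-D3(BJ)/def2-SVP with the class's median added came within 1.1 kcal/mol of the barrier at B3LYP-D3(BJ)/def2-TZVP in eight of ten or more of these steps: allow for as much on a next step of the class. This step's own sum, 6.8 kcal/mol, misses its barrier at B3LYP-D3(BJ)/def2-TZVP by 0.7 kcal/mol: within the allowance.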